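`O=[C:5]=[CH:7]C(F)(F)F.O=[C:9]=[CH:1]C(F)(F)F`

What has to be made and broken among the bonds C7-C9, C5-C1, C7-C5 and C1-C9 in the reaction `O=[C:5]=[CH:7]C(F)(F)F.O=[C:9]=[CH:1]C(F)(F)F>>O=[C:5]1[C@@H:7](C(F)(F)F)[C:9](=O)[C@@H:1]1C(F)(F)F`? The step drawn here, read from left to right, is a [2+2] cycloaddition of two ketenes to a cyclobutane-1,3-dione.

Two bonds form: C7-C9 and C5-C1. C7-C5 drops to a single bond, and C1-C9 drops to a single bond. Neither of these two breaks, and each still links the same pair of carbons in the product.

The two reactants are one and the same compound, `O=C=CC(F)(F)F`, drawn twice with different labels: `O=[C:5]=[CH:7]C(F)(F)F` and `O=[C:9]=[CH:1]C(F)(F)F`. Each is a ketene, a chain of oxygen, carbon and carbon joined by two consecutive double bonds. In the first molecule, C5 is the carbonyl carbon, with a double bond to oxygen, a double bond to C7 and no further substituent. C7 is the end carbon of that chain and bears one hydrogen and one trifluoromethyl group. In the second molecule, C9 is the carbonyl carbon, and C1 is the end carbon, again with one hydrogen and one trifluoromethyl group.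

Each new bond joins the end carbon of one molecule to the carbonyl carbon of the other: C7 goes to C9, and C1 goes to C5. The two carbonyl carbons stay unbonded to each other, and so do the two end carbons. The carbon-oxygen double bonds and the bonds to hydrogen and to the trifluoromethyl groups are the same on both sides of the arrow.

The product is a four-membered carbon ring with two ketone groups at opposite corners. Its ring runs C5, C7, C9, C1 and back to C5, and C7 and C1 are drawn with a defined configuration.

Counted from the separated molecules; in this class two molecules meet at the saddle point; all at B3LYP-D3(BJ)/def2-SVP in the gas phase, the geometries and harmonic frequencies too. Added here is the change in zero-point energy, the energy that a molecule's vibrations keep even at absolute zero. A correction of +1.2 kcal/mol leads from 19.6 kcal/mol in electronic energy to 20.8 kcal/mol with zero-point energy. Four in five of 99 counted reactions of the class show a correction from +0.7 kcal/mol to +1.7 kcal/mol, median +1.2 kcal/mol. Among these reactions a correction of +1.2 kcal/mol brought the electronic barrier to the one with zero-point energy, within a margin of 0.5 kcal/mol, in at least four cases in five. Here: 19.6 kcal/mol plus 1.2 kcal/mol makes 20.8 kcal/mol, against 20.8 kcal/mol computed: 0.0 kcal/mol apart, inside the margin.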